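Read off the drawing `COC(=O)[C@H]1[C@H](C(C)=O)[C@@:9]2(C)[N:1]=[N:7][C@@H:2]1[N:8]=[N:6]2>>COC(=O)[C@H]1[C@H](C(C)=O)[C:9](C)=[N:1][N:7]=[CH:2]1.[N:8]#[N:6]`, the two reacting carbons carry different groups: C9 bears a methyl group and C2 a hydrogen. The ring carbon next to C9 bears an acetyl group, and the ring carbon next to C2 bears a methyl ester group; these two carbons are bonded to each other, and each has one hydrogen. In the starting molecule three links run between C9 and C2: that pair of carbons, the nitrogen pair N1 and N7 with a double bond between them, and the nitrogen pair N6 and N8, also doubly bonded. N1 and N6 sit on C9, while N7 and N8 sit on C2. The reaction takes out one of the nitrogen pairs. C9-N6 breaks and N8-C2 breaks, and N6-N8 rises to a triple bond as these two atoms leave as a molecule of dinitrogen. In the other nitrogen pair, N7-N1 drops to a single bond, while C9-N1 and C2-N7 each rise to a double bond. The product keeps a six-membered ring of four carbons and two nitrogens, in which C9 now bears its methyl group on one carbon-nitrogen double bond and C2 its hydrogen on the other.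

We have computed 30 reactions of this reaction's class ourselves and counted them into a card (the numbers of one class's reactions, counted together); as drawn, each of them is a retro-Diels-Alder loss of dinitrogen from the bridged adduct of an azine and an alkene or allene; without exception they start from the adduct of 3-methyl-1,2,4,5-tetrazine and an (E)-1,2-disubstituted alkene. Measured from the minimum at the reactant end of the path, every barrier here is an electronic energy at ωB97M-V/def2-TZVP//B3LYP-D3(BJ)/def2-SVP in the gas phase. The barriers on the card centre on a median of 12.0 kcal/mol and, for eight of ten, stay between 11.4 kcal/mol and 13.0 kcal/mol. The card's test on itself: each member is left out in turn and given the median of the others; the mean absolute error is 0.6 kcal/mol, and 100% of the estimates lie within two kcal/mol. The estimate for this reaction is 12.0 kcal/mol: the median of the members beside it. This reaction's barrier from the calculation itself is 12.2 kcal/mol. Among the card's barriers this one lies inside the span that holds eight of ten. Estimate and calculation lie 0.2 kcal/mol apart, the estimate too low; on the mean the card errs by 0.6 kcal/mol, so this miss is the smaller. The card tells the two breaking bonds by their length: in each of its reactions the shorter one and the longer one; at the saddle point, in eight of ten of the card's reactions the shorter breaking bond (N8-C2 here) measures between 1.77 Å and 1.81 Å; the card's estimate is 1.79 Å, the calculated length 1.79 Å; in eight of ten of the card's reactions the longer breaking bond (C9-N6 here) measures between 1.81 Å and 1.85 Å; the card's estimate is 1.83 Å, the calculated length 1.83 Å.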